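Bonds to make and break, by their labels, in this reaction: `C[C:7](C)=[N+:8]=[N-:1].CS(=O)(=O)[C:2](C)=[CH2:5]>>CS(=O)(=O)[C@:2]1(C)[N:1]=[N:8][C:7](C)(C)[CH2:5]1`. As drawn, from left to right, this step is a 1,3-dipolar cycloaddition of a diazo compound to an alkene.

The new bonds are C7-C5 and N1-C2, and nothing breaks outright: C7-N8 drops to a single bond, and C5-C2 drops to a single bond. N8 and N1 are joined by a double bond on each side of the arrow as drawn.

The diazo compound is a chain of three atoms: C7, N8, N1. C7 carries two methyl groups and no hydrogen. N8 has the formal plus charge and N1 the formal minus charge. The alkene has C2 and C5 as its two carbons. C5 is a methylene end. C2 has no hydrogen and carries a methyl group and a methylsulfonyl group, attached through sulfur, and that sulfur bears two oxygens and a further methyl group. Neither the sulfur nor its oxygens appear in any bond change as drawn.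

Each new bond joins one end of the chain to one alkene carbon: C7, with its two methyl groups, meets the methylene end C5, and N1 meets C2, the carbon with the sulfonyl group. At the saddle point the reacting atoms form a ring of five atoms.

The product has a new five-membered ring, in the sequence C2, N1, N8, C7, C5. C7 now bears four single bonds: two methyl groups, N8 and C5. C2 now bears its methyl group, the methylsulfonyl group, N1 and C5, and is drawn with one defined configuration.

Counted from the complex of the two partners: electronic energies, gas phase, geometries from B3LYP-D3(BJ)/def2-SVP throughout. The two molecules first bind to a complex that lies 8.5 kcal/mol below them at B3LYP-D3(BJ)/def2-SVP; from the separated molecules the saddle point stands at 1.3 kcal/mol: the barriers here count from the complex, where the climb starts. The depth of the complex is no sharp number here: in a double-zeta basis close partners borrow each other's basis functions, and that lowers both the complex and the transition state by a few kcal/mol against the separated molecules. The barrier of this step: 9.8 kcal/mol at B3LYP-D3(BJ)/def2-SVP; 10.8 kcal/mol at B3LYP-D3(BJ)/def2-TZVP; the move, +1.0 kcal/mol. Over 674 steps of the class, computed alike, that change has a median of +1.0 kcal/mol; its middle eight tenths run from +0.4 kcal/mol to +1.7 kcal/mol: this step lies inside that span. A next step of this class computed alike: its barrier at B3LYP-D3(BJ)/def2-SVP plus the class's median, give or take 0.7 kcal/mol, is what to expect at B3LYP-D3(BJ)/def2-TZVP: it held in eight of ten or more of these steps. On this step itself 9.8 kcal/mol with the median added gives 10.8 kcal/mol, 0.0 kcal/mol from the 10.8 kcal/mol at B3LYP-D3(BJ)/def2-TZVP: within that allowance; without the median added the miss is 1.0 kcal/mol; this step is itself among the 674 steps counted.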